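In `CO[C@H:5]1[CH:3]=[C:2](Cc2ccccc2)[C:6]1=O` a methoxy group and a hydrogen sit on C5, a benzyl group sits on C2, C6 carries the carbonyl oxygen, and C3 carries a hydrogen. The reactant is drawn with a four-membered ring. C5 and C2 are both joined to the carbonyl carbon C6, and C2 and C3 share the ring double bond.

The whole change is `CO[C@H:5]1[CH:3]=[C:2](Cc2ccccc2)[C:6]1=O>>CO/[CH:5]=[CH:3]/[C:2](Cc1ccccc1)=[C:6]=O`. Across it C6-C5 breaks, C6-C2 rises to a double bond, C3-C5 rises to a double bond, and C2-C3 drops to a single bond. The step drawn here, read from left to right, is an electrocyclic ring opening of a cyclobutenone to a vinylketene.

How high is the barrier to this change, and what does that height become when the kind of energy or the starting point of the count is changed?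

The height needs a convention first: what follows is electronic energy at ωB97M-V/def2-TZVP on geometries from B3LYP-D3(BJ)/def2-SVP in the gas phase wherever nothing else is named, with each barrier counted from the reactant at its lowest located minimum. For this saddle point the calculation finds a 27.3 kcal/mol barrier in electronic energy above the reactant at its lowest located minimum at ωB97M-V/def2-TZVP//B3LYP-D3(BJ)/def2-SVP in the gas phase.

What happens as thermal terms enter, one kind of energy at a time? Adding the vibrational zero point, the step has a 25.6 kcal/mol barrier in electronic energy with zero-point energy above the reactant at its lowest located minimum at ωB97M-V/def2-TZVP//B3LYP-D3(BJ)/def2-SVP in the gas phase. Enthalpy brings a 25.8 kcal/mol barrier in enthalpy above the reactant at its lowest located minimum at ωB97M-V/def2-TZVP//B3LYP-D3(BJ)/def2-SVP in the gas phase. Next comes the harmonic treatment of free energy, with a 24.2 kcal/mol barrier in free energy (harmonic, 1 atm) above the reactant at its lowest located minimum at ωB97M-V/def2-TZVP//B3LYP-D3(BJ)/def2-SVP in the gas phase. On the other standard state the step shows a 24.2 kcal/mol barrier in free energy (harmonic, 1 M) above the reactant at its lowest located minimum at ωB97M-V/def2-TZVP//B3LYP-D3(BJ)/def2-SVP in the gas phase.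

What about the soft vibrations? The treatment of low modes after Grimme gives each vibration an entropy between that of a harmonic oscillator and that of a free rotor, nearer the rotor the softer the vibration, and it keeps zero-point energy and enthalpy harmonic. Handled this way, the step has a 24.9 kcal/mol barrier in free energy (low modes after Grimme, 1 atm) above the reactant at its lowest located minimum at ωB97M-V/def2-TZVP//B3LYP-D3(BJ)/def2-SVP in the gas phase. The other standard state gives a 24.9 kcal/mol barrier in free energy (low modes after Grimme, 1 M) above the reactant at its lowest located minimum at ωB97M-V/def2-TZVP//B3LYP-D3(BJ)/def2-SVP in the gas phase.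

From where is the count taken? This one molecule offers two starting points. The saddle point also has a 26.7 kcal/mol barrier in electronic energy above the minimum at the reactant end of the path at ωB97M-V/def2-TZVP//B3LYP-D3(BJ)/def2-SVP in the gas phase.

Where does the step lead? It ends at `CO/[CH:5]=[CH:3]/[C:2](=[C:6]=O)Cc1ccccc1`, with its open chain and its ketene carbon C6.

The opening has a -1.1 kcal/mol reaction energy in electronic energy between the minima at the two ends of the path at ωB97M-V/def2-TZVP//B3LYP-D3(BJ)/def2-SVP in the gas phase.

It also has a -4.0 kcal/mol reaction energy in electronic energy between the minima at the two ends of the path at B3LYP-D3(BJ)/def2-SVP in the gas phase.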